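`O=[C:5]=[C:3](Cl)Cl.C[C:1]#[C:8]CC#N`

Two bonds have to form, C3-C8 and C5-C1, in the reaction `O=[C:5]=[C:3](Cl)Cl.C[C:1]#[C:8]CC#N>>C[C:1]1=[C:8](CC#N)[C:3](Cl)(Cl)[C:5]1=O`. No bond is drawn as breaking outright, yet C3-C5 is double on the left and single on the right, and C1-C8 is triple on the left and double on the right. As drawn, from left to right, this step is a [2+2] cycloaddition of a ketene with an alkyne to a cyclobutenone. Partner A is `O=[C:5]=[C:3](Cl)Cl`, which bears C3 and C5, and partner B is `C[C:1]#[C:8]CC#N`, which bears C1 and C8. In partner A, C5 carries the oxygen and C3 carries two chlorine atoms. In partner B, C1 carries a methyl group and C8 carries a methylene group that leads on to the cyano group. The product holds a four-membered ring. Do the two new bonds grow at one pace, or does one of them come further by the saddle point? Which partner gives up electrons on the way there? How high is the climb, and where does the step end?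

The optimised saddle point has 2.73 Å for C3-C8 and 1.72 Å for C5-C1 at the transition state. For comparison, the two new bonds in the finished ring stand at C3-C8 measuring 1.51 Å at the product end of the path and C5-C1 measuring 1.50 Å. A second view of the same structure comes from bond orders: the charges are IAO charges and the bond orders are of Wiberg's kind, in the IAO basis, at B3LYP-D3(BJ)/def2-SVP. At the transition state, C5-C1 is further along than C3-C8, because the bond order of C5-C1 at the transition state, 0.56, is larger than that of C3-C8, 0.14. The two drawn multiple bonds appear as C3-C5 with a bond order of 1.39 at the transition state and C1-C8 with a bond order of 2.21. The two forming bonds have made 35% of their change in bond order on average, and the saddle point is early.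

Now the flow of electrons between the two molecules. In the calculation, partner B has given up 0.28 e of charge at the transition state. On the orbital side, the gap from the HOMO of partner B to the LUMO of partner A at B3LYP-D3(BJ)/def2-SVP, 4.9 eV, is smaller than the gap from the HOMO of partner A to the LUMO of partner B at B3LYP-D3(BJ)/def2-SVP, 6.8 eV.

How high is the barrier? What follows is free energy (low modes after Grimme, 1 M) at ωB97M-V/def2-TZVP on geometries from B3LYP-D3(BJ)/def2-SVP in the gas phase, with each barrier counted from the complex of the two partners, wherever nothing else is named. The climb comes out as a barrier of 24.0 kcal/mol above the complex of the two partners, in free energy (low modes after Grimme, 1 M) at ωB97M-V/def2-TZVP//B3LYP-D3(BJ)/def2-SVP in the gas phase. What does it cost to bend each partner into shape? Here the electronic distortion energy of partner A at B3LYP-D3(BJ)/def2-SVP in the gas phase, 29.2 kcal/mol, is larger than that of partner B, 8.5 kcal/mol. Where does the step end? The path closes with a -49.5 kcal/mol reaction energy between the minima at the two ends of the path, in free energy (low modes after Grimme, 1 M) at ωB97M-V/def2-TZVP//B3LYP-D3(BJ)/def2-SVP in the gas phase.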